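`OC[C@@H:7](N1CCC(c2c[nH]c3ccccc23)CC1)[CH:9]1[CH2:2][CH2:8][N:6]([C:4](Nc2ccc(Cl)c(Cl)c2)=[O:1])[CH2:5][CH2:3]1`

On N6 sits a urea: N6 is bonded to C4, C4 carries O1, and C4 also reaches through an amino link to a phenyl ring with a pair of neighbouring chlorines. On C9 sits C7, a stereocentre with its own hydrogen, a hydroxymethyl arm and the nitrogen of another piperidine, and that outer ring carries an indole on the carbon across from its nitrogen. Here is the whole molecule: `OC[C@@H:7](N1CCC(c2c[nH]c3ccccc23)CC1)[CH:9]1[CH2:2][CH2:8][N:6]([C:4](Nc2ccc(Cl)c(Cl)c2)=[O:1])[CH2:5][CH2:3]1`. What happens here is a piperidine ring passing out of its chair. The ring atoms run C8, C2, C9, C3, C5, N6 and back to C8, with N6 and C9 across from each other, C2 and C8 along one edge, C3 and C5 along the other. Both substituents ride on the far ends of the moving ring, and the urea arm and the C7 arm get carried along with it. OrbMol v2 (a neural network potential) provided the geometries and energies. The drawing gives me connectivity and leaves the shape open, and that leaves me with some questions. Which way does C7 point in the starting chair? What form does the ring reach? How deep is the pucker along the way? Does N6 stay pyramidal at the top of the path, or does it go planar with the urea? How far does the urea turn about C4-N6 up there? And what does the climb cost? The chair is the one in which C7 on C9 is equatorial. A chair stands at the start and a boat-like form at the end. In the chair the ring's puckering amplitude is 0.56 Å, at the saddle point 0.61 Å, in the boat-like form 0.74 Å. The sum of the three bond angles at N6 reads 360° in the transition state, against about 355° in the chair and about 360° in the boat-like form. At the transition state the twist about C4-N6 (zero when flat) comes to about 5°. The scale is gas-phase electronic energy, from the starting minimum, unless noted. The path crosses a saddle point 6.0 kcal/mol above the start in electronic energy, and the thermal correction gives 6.2 kcal/mol as the free energy of activation at 298 K (Grimme's treatment of low modes). A single initial conformer stands behind the barrier. The step ends 2.7 kcal/mol above its start in electronic energy. The free energy of the step at 298 K comes to 2.6 kcal/mol. The potential was fitted to ωB97M-V in def2-TZVPD. The boat-like form sits behind a return barrier of 3.3 kcal/mol in electronic energy. This is the first leg of a ring inversion; the way on to the other chair was not computed.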